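Both reactions join a conjugated diene to the imine `CC/[CH:8]=[N:1]/C`, whose carbon C8 carries an ethyl group and whose nitrogen N1 carries a methyl group. In the acetyl member, drawn as `CC(=O)/[CH:7]=[CH:5]/[CH:6]=[CH2:3].CC/[CH:8]=[N:1]/C>>CC[C@H:8]1[C@H:7](C(C)=O)[CH:5]=[CH:6][CH2:3][N:1]1C`, the diene is `[CH2:3]=[CH:6]/[CH:5]=[CH:7]/C(C)=O`; in the methyl member it is `[CH2:3]=[CH:6]/[CH:5]=[CH:7]/C`. C7 and C3 are the two ends of the diene, and C5 and C6 are its inner carbons. Two bonds form, C7-C8 and C3-N1, and a six-membered ring closes that holds one nitrogen. C5-C6 gains double-bond character, while C7-C5, C6-C3 and C8-N1 each drop to a single bond. The one change is the group on C7, an atom that gains a bond: acetyl in one member, methyl in the other.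

From the structures one would expect the nitrogen lone pair to lead the attack, with N1 donating into C3. The forecaster reasoned that the acetyl group should lower the empty orbital of the diene and should spread the charge building on the diene carbons. It reasoned that a methyl group would raise the filled orbitals and would offer that charge no outlet. The forecaster expected the methyl diene to react in a more balanced, less polarized fashion at higher energy. The forecaster concluded that the acetyl member would have the lower barrier, and it guessed a size for the gap.

Unless something else is named, barriers are counted from the separated molecules and given in electronic energy, in the gas phase, at ωB97M-V/def2-TZVP//B3LYP-D3(BJ)/def2-SVP. The blind forecast that the acetyl member would have the lower barrier holds: the barrier in electronic energy above the separated molecules at ωB97M-V/def2-TZVP//B3LYP-D3(BJ)/def2-SVP in the gas phase for the methyl member, 25.7 kcal/mol, is higher than that for the acetyl member, 19.3 kcal/mol. For the size of the difference, the blind forecast of 3.0 kcal/mol for the gap by which the acetyl member would lie below the other, both barriers taken in electronic energy above the separated molecules at ωB97M-V/def2-TZVP//B3LYP-D3(BJ)/def2-SVP in the gas phase, came out 3.4 kcal/mol too small. In the calculation, the barrier in electronic energy above the separated molecules at ωB97M-V/def2-TZVP//B3LYP-D3(BJ)/def2-SVP in the gas phase of the methyl member lies 6.4 kcal/mol above that of the acetyl member.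

Now the two transition states, bond by bond. By bond order is meant the Wiberg bond order in the IAO basis, by charge the IAO charge, at B3LYP-D3(BJ)/def2-SVP. The group stands on C7. The bond to look at next is C7-C8. C7-C8 at the transition state of the acetyl member, 2.65 Å, is longer than that bond at the transition state of the methyl member, 2.37 Å. The other new bond closes at the unsubstituted end of the diene. There, C3-N1 at the transition state of the acetyl member, 1.89 Å, is shorter than that bond at the transition state of the methyl member, 1.94 Å. Within the acetyl member, at the transition state of the acetyl member, C7-C8 is less advanced than C3-N1. The transition state is early in both members. At the end of the path, the reaction energy in electronic energy between the separate, relaxed molecules of the two sides at ωB97M-V/def2-TZVP//B3LYP-D3(BJ)/def2-SVP in the gas phase for the acetyl member, -29.6 kcal/mol, and that for the methyl member, -30.3 kcal/mol, are about the same.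

C7 and C8 are the atoms of the new bond at the group. The charge on C7 at the transition state of the acetyl member, -0.24 e, is more negative than that at the transition state of the methyl member, -0.15 e, and the charge on C8 at the transition state of the acetyl member, 0.04 e, is more positive than that at the transition state of the methyl member, 0.00 e. N1 belongs to the other new bond, and the charge on N1 at the transition state of the acetyl member, -0.18 e, is more positive than that at the transition state of the methyl member, -0.23 e. Which charge goes along with the barrier in this pair?

In this pair the lower barrier in electronic energy above the separated molecules at ωB97M-V/def2-TZVP//B3LYP-D3(BJ)/def2-SVP in the gas phase goes with the less negative charge on N1 at the transition state.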